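What does it take to carry one hydrogen from a methyl group to the far end of this chain? The step as drawn is `C[C:4]([CH3:3])=[C:10](C)[N-:5][N+:6]#[C:9]c1ccco1>>C[C:4](=[CH2:3])/[C:10](C)=[N:5]\[N:6]=[CH:9]\c1ccco1`. As drawn, from left to right, this step is a [1,6] shift of hydrogen from a methyl group, cis to the dipole on the far carbon of the vinyl group, to the nitrile carbon of an N-vinyl nitrile imine, giving an azine. This shift is one of two rival steps of this nitrile imine, and this calculation does not show it to beat the other, ring closure to a 4H-pyrazole.

Read the drawing atom by atom. C3 is a methyl carbon on C4, and C4 bears a second methyl group. C4 is double-bonded to C10, which bears a third methyl group and N5. N5 carries the formal negative charge and N6 the formal positive charge. N6 is triple-bonded to C9, which bears the furan ring. H3-C3 breaks and H3-C9 forms. The drawing demands changes in the chain as well: C3-C4 rises to a double bond, C4-C10 drops to a single bond, C10-N5 rises to a double bond, and N6-C9 drops to a double bond.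

How stretched is the breaking bond at the saddle point, and how close has the hydrogen come to C9? The calculation finds H3-C3 at 1.11 Å at the reactant end of the path, and the saddle point has 1.39 Å for H3-C9 and 1.33 Å for H3-C3 at the transition state. The new bond ends with H3-C9 at 1.10 Å at the product end of the path.

The next measure is bond order. By bond order is meant the Wiberg bond order in the IAO basis, by charge the IAO charge, at B3LYP-D3(BJ)/def2-SVP. Which of the two bonds to H3 has come further? At the transition state, H3-C3 and H3-C9 are about equally far along. In numbers, H3-C9 stands at 44% of its change in bond order at the transition state, and H3-C3 stands at 46% of its change in bond order. What of the chain between the two ends? The saddle point has C3-C4 with a bond order of 1.27, C4-C10 with a bond order of 1.46 and N5-N6 with a bond order of 1.40. Does the migrating hydrogen change its charge on the way? The calculation places 0.13 e on H3 at the reactant end of the path and 0.13 e on H3 at the transition state.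

Where does this structure lie between reactant and product? This is a central transition state, and along the path the bonds change in one stage.

Now the energy. What follows is electronic energy at ωB97M-V/def2-TZVP on geometries from B3LYP-D3(BJ)/def2-SVP in the gas phase, with each barrier counted from the minimum at the reactant end of the path, wherever nothing else is named. How high is the climb? The calculation gives a 22.1 kcal/mol barrier at ωB97M-V/def2-TZVP//B3LYP-D3(BJ)/def2-SVP in the gas phase, in electronic energy, above the minimum at the reactant end of the path. Does a polar continuum move it? The barrier, counted from the reactant at its lowest located minimum, moves by 0.2 kcal/mol on the way from the gas phase into the SMD (solvation model based on density) continuum model of acetonitrile, at B3LYP-D3(BJ)/def2-SVP, in electronic energy: the two values count as about the same. And where does the step end? The azine closes the path with a -30.3 kcal/mol reaction energy at ωB97M-V/def2-TZVP//B3LYP-D3(BJ)/def2-SVP in the gas phase, in electronic energy, between the minima at the two ends of the path.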